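Here is our step on the board: `COC(OC)[C:5]#[N+:6][CH-:7]/[CH:3]=[CH:8]/C>>COC(OC)[C:5]1=[N:6][CH:7]=[CH:3][C@H:8]1C`. Let us start with what sits at the two ends of the chain. C5 carries a carbon with two methoxy groups on it, and it is triple-bonded to N6, which has the formal plus charge. At the other end, C8 carries a methyl group and a hydrogen, and it is double-bonded to C3. The formal minus charge stands on C7, between N6 and C3. The step drawn here, read from left to right, is a 1,5-electrocyclisation of a C-vinyl nitrile ylide.

What has to change? C5-C8 forms, and this one new bond closes a ring of five atoms: C5, N6, C7, C3 and C8. C3-C8 drops to a single bond and C7-C3 rises to a double bond. C5 stays bonded to N6, now by a double bond, and C8 becomes a stereocentre.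

That leaves us several open questions. How close are C5 and C8 at the saddle point, and how much of the new bond exists there? What has happened along the chain by then? Does the charge change at either end of the new bond? And how high is the climb?

By bond order is meant the Wiberg bond order in the IAO basis, by charge the IAO charge, at B3LYP-D3(BJ)/def2-SVP. The ring closure is caught with C5-C8 measuring 2.43 Å at the transition state and C5-C8 with a bond order of 0.30. The finished bond has C5-C8 measuring 1.51 Å at the product end of the path. C5-C8 has made 24% of its change in bond order at the transition state. The saddle point is early. Along the chain, the optimised structure has C7-C3 with a bond order of 1.33 at the transition state, C3-C8 with a bond order of 1.56 and C7-N6 with a bond order of 1.40. The path has a single stage.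

Now the two ends of the new bond. The calculation has -0.08 e on C5 at the reactant end of the path and 0.00 e on C5 at the transition state. The other end has -0.13 e on C8 at the reactant end of the path and -0.13 e on C8 at the transition state.

We turn to the energies. What follows is electronic energy at ωB97M-V/def2-TZVP on geometries from B3LYP-D3(BJ)/def2-SVP in the gas phase, with each barrier counted from the minimum at the reactant end of the path, wherever nothing else is named. How high is the climb? We arrive at a barrier that comes to 8.7 kcal/mol above the minimum at the reactant end of the path, in electronic energy at ωB97M-V/def2-TZVP//B3LYP-D3(BJ)/def2-SVP in the gas phase. And where does the step end? It ends with a reaction energy that comes to -49.8 kcal/mol between the minima at the two ends of the path, in electronic energy at ωB97M-V/def2-TZVP//B3LYP-D3(BJ)/def2-SVP in the gas phase.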